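`O[O:1][CH2:5][C@@H:2](O)[CH2:9]O`

The ring in which the bonds change holds four atoms, O1, C5, C9 and C2, and it can be read off the step as drawn: `O[O:1][CH2:5][C@@H:2](O)[CH2:9]O>>O[O:1][C@@H:2](O)[CH2:5][CH2:9]O`.

Which bonds have to change? C5-C9 and C2-O1 form, and C2-C9 and C5-O1 break. O1 moves from C5 to C2 and C9 moves from C2 to C5, while C5 and C2 stay bonded to each other.

What sits on the ring atoms? O1 carries a second oxygen with its hydrogen. C2 has one hydrogen and a hydroxyl group, C9 has two hydrogens and a hydroxyl group, and C5 has two hydrogens. Every atom is drawn without a formal charge.

Does an intermediate lie between the two ends, or does one saddle point join them? The path has a single stage.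

How long are the four bonds at that saddle point? The optimised structure has 2.13 Å for C5-C9 and 2.24 Å for C2-O1 and 2.29 Å for C2-C9 and 2.05 Å for C5-O1 at the transition state. The breaking bonds start from a C2-C9 distance of 1.54 Å at the reactant end of the path and a C5-O1 distance of 1.41 Å. The forming bonds end at a C5-C9 distance of 1.53 Å at the product end of the path and a C2-O1 distance of 1.41 Å.

Bond orders are Wiberg bond orders in the IAO basis and charges are IAO charges, at B3LYP-D3(BJ)/def2-SVP. How far has each bond come by that measure? Of the breaking bonds, C2-C9 has covered 74% of the way to its product bond order at the transition state, and C5-O1 has covered 72% of the way to its product bond order. Of the forming bonds, C5-C9 has covered 36% of the way to its product bond order, and C2-O1 has covered 16% of the way to its product bond order.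

What sequence do the bonds take? Here along the path C2-O1 lags behind C5-O1, and along the path C2-C9 changes before C2-O1. In the same way, along the path C5-C9 lags behind C5-O1.

Where between reactant and product does the saddle point lie? On average the four forming and breaking bonds stand at 50% of their change in bond order at the transition state, and this is a central transition state.

What becomes of the charge on the migrating oxygen and on the carbon it is heading for? The reactant has O1 with a charge of -0.23 e at the reactant end of the path and C2 with a charge of 0.08 e. The saddle point has O1 with a charge of -0.47 e at the transition state and C2 with a charge of 0.23 e.

How high is the climb to this point? The level is ωB97M-V/def2-TZVP//B3LYP-D3(BJ)/def2-SVP in the gas phase and the energies are given in electronic energy, unless something else is named; a barrier is counted from the minimum at the reactant end of the path. The calculation gives a barrier in electronic energy above the minimum at the reactant end of the path at ωB97M-V/def2-TZVP//B3LYP-D3(BJ)/def2-SVP in the gas phase that comes to 99.2 kcal/mol.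

Where does the step end? Computed for the rearranged product, the result is a reaction energy in electronic energy between the minima at the two ends of the path at ωB97M-V/def2-TZVP//B3LYP-D3(BJ)/def2-SVP in the gas phase that comes to -10.5 kcal/mol.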